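Start with the drawn structure, `C[c:6]1[o:2][n:3][c:4](N)[c:1]1O`. It is a ring of five atoms: C6, O2, N3, C4 and C1. C6 carries a methyl group and is bonded to O2 and to C1. C1 carries a hydroxyl group and sits between C6 and C4. C4 carries an amino group and is bonded to N3, and N3 is bonded to O2.

The products are `[NH2+]=[C-:4][N:3]=[O:2]` and `C[C:6]#[C:1]O`. Reading across: the C1-C4 bond breaks and the C6-O2 bond breaks. Two pieces of the ring come apart. One keeps C4, N3 and O2 with the former amino nitrogen, drawn with a positive formal charge on that nitrogen and a negative one on C4. The other keeps C6 and C1, with methyl and hydroxyl at its two ends, and C1-C6 is drawn as a triple bond there. O2-N3 rises to a double bond in the drawing, and so does the bond from C4 to the former amino nitrogen. At the saddle point the reacting atoms form a ring of five atoms.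

The saddle point and the minima on both sides were optimised at B3LYP-D3(BJ)/def2-SVP; the other levels are single points on those geometries. Convention for these notes: what follows is electronic energy at B3LYP-D3(BJ)/def2-SVP in the gas phase wherever nothing else is named, with each barrier counted from the minimum at the reactant end of the path.

Questions to keep open. How much does the barrier move when the level changes? What does the dispersion term alone do to it?

Shifts come ahead of the barriers. On the dispersion term, at B3LYP-D3(BJ)/def2-SVP, in electronic energy, the D3(BJ) dispersion term moves the barrier, counted from the minimum at the reactant end of the path, by 0.2 kcal/mol, which counts as about the same. Next level: set against B3LYP-D3(BJ)/def2-SVP, M06-2X/def2-TZVP//B3LYP-D3(BJ)/def2-SVP raises the barrier, counted from the minimum at the reactant end of the path, by 5.9 kcal/mol, both in electronic energy in the gas phase. Then, set against B3LYP-D3(BJ)/def2-SVP, ωB97M-V/def2-TZVP//B3LYP-D3(BJ)/def2-SVP raises the barrier, counted from the minimum at the reactant end of the path, by 9.1 kcal/mol, both in electronic energy in the gas phase.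

Now the barriers themselves, same order of levels. For this ring opening, on the geometries optimised at B3LYP-D3(BJ)/def2-SVP, the saddle point's and those of the minima on both sides, the barrier in electronic energy above the minimum at the reactant end of the path in the gas phase comes to 98.0 kcal/mol at B3LYP-D3(BJ)/def2-SVP, 97.9 kcal/mol at B3LYP/def2-SVP, 104.0 kcal/mol at M06-2X/def2-TZVP and 107.1 kcal/mol at ωB97M-V/def2-TZVP.

Reaction energies, kept apart from the barriers. How do the two product fragments sit relative to the ring? At the geometry's own level the calculation finds an 84.9 kcal/mol reaction energy in electronic energy between the minima at the two ends of the path at B3LYP-D3(BJ)/def2-SVP in the gas phase. With the dispersion term left out, the step has an 83.1 kcal/mol reaction energy in electronic energy between the minima at the two ends of the path at B3LYP/def2-SVP//B3LYP-D3(BJ)/def2-SVP in the gas phase. The next single point yields an 86.8 kcal/mol reaction energy in electronic energy between the minima at the two ends of the path at M06-2X/def2-TZVP//B3LYP-D3(BJ)/def2-SVP in the gas phase. The remaining level returns a 92.3 kcal/mol reaction energy in electronic energy between the minima at the two ends of the path at ωB97M-V/def2-TZVP//B3LYP-D3(BJ)/def2-SVP in the gas phase.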